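The question: which bonds change in the reaction `C1CO[B:5]([CH2:4][CH:9]=[CH2:7])O1.[CH2:8]=[O:1]>>C1CO[B:5]([O:1][CH2:8][CH2:7][CH:9]=[CH2:4])O1`, and how high is its barrier?

On the left, B5 sits in a five-membered ring, bonded to two ring oxygens, and its third bond goes to C4, the methylene end of an allyl group. C4 is joined to C9, a carbon with one hydrogen, and C9 carries the terminal methylene C7 by a double bond. The second partner is formaldehyde, with C8 doubly bonded to O1 and two hydrogens on C8. The allyl chain bears no substituent, and neither does the carbonyl carbon. The two carbons of the boron ring are joined to each other and each to one ring oxygen, and they stand unchanged on both sides of the arrow.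

Reading the right side atom by atom, B5 keeps both ring oxygens and now carries O1 in place of C4. O1 is joined to C8, C8 to C7, C7 to C9, and C9 is doubly bonded to C4. The allyl chain has therefore changed ends: the carbon once bound to boron is now a terminal methylene, and the carbon that was the terminal methylene now carries the new carbon-carbon bond. In the product, O1 carries a four-carbon chain that ends in a terminal double bond.

Two bonds form, C7-C8 and B5-O1, and one breaks, C4-B5. At the transition state the six atoms B5, C4, C9, C7, C8 and O1 make up a ring, and the optimised structure has that ring as a chair.

No structure was relaxed in a solvent: each number there rests on single points at the gas-phase geometries and is set against the gas phase; energies are electronic, at B3LYP-D3(BJ)/def2-SVP, the barrier counted from the complex of the two partners; 0.5 kcal/mol or less counts as about the same. The calculation finds a barrier of 6.3 kcal/mol in the gas phase for this step. For acetonitrile, the conductor-like model lowers the barrier by 1.6 kcal/mol; SMD lowers it by 1.6 kcal/mol. For toluene, the conductor-like model lowers the barrier by 0.9 kcal/mol; SMD lowers it by 0.7 kcal/mol. Of the two solvents in the conductor-like model, acetonitrile gives the lower barrier, by 0.7 kcal/mol. The charges are IAO charges.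

The labelled atoms are the ring boron B5, the formaldehyde atoms C8 and O1, and the allyl carbons C4, C9 and C7: at them C7-C8 and B5-O1 form, C4-B5 breaks, C9-C4 rises to a double bond, and C7-C9 and O1-C8 each drop to a single bond. Signs aside, the labelled atoms bear 0.21 e less charge at the transition state than at the reactant end of the path. In every 100 steps computed alike whose labelled atoms bear over 0.10 e less charge, signs aside, at the transition state, acetonitrile in the conductor-like model lowers the barrier in 31, raises it in 32 and leaves it about the same in 37: this step belongs to the 31 with the lower barrier; in SMD acetonitrile lowers this step's barrier.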